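Notes to self on the addition of `C[C:7](=O)[OH:1]` to `[CH2:3]=[N:5]O`, giving `CC(=O)CN(O)O`.

On seeing the structures, the forecaster pictured a four-centre exchange, with nothing else in either molecule changing. The forecaster reasoned that a four-membered cyclic arrangement should be poorly stabilised, and it reasoned that the orbital overlap that eases a cyclic electron shift would be missing. The hydroxyl oxygen of the acid was thought to be a poor nucleophile toward the oxime nitrogen, and the carbonyl carbon was thought to be only weakly electrophilic toward the oxime carbon. The forecaster argued that the methyl group would give no help, and that the hydroxyl group already on nitrogen should make that atom reluctant to take a second oxygen. From all this the forecaster concluded that the climb should be very high. The forecaster judged the dihydroxyamine product to be intrinsically weak, so it expected a strongly uphill step. The forecaster inferred that the transition state should therefore look like the product. It expected the new carbon-carbon bond to be well on its way at that point, and it expected the new nitrogen-oxygen bond to be similarly far along.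

Now what is drawn. C7-C3 forms and O1-N5 forms, while C7-O1 breaks. C3-N5 drops to a single bond. No proton moves, and the carbonyl group on C7 stays as it is. To fix the names: partner A is `C[C:7](=O)[OH:1]`, which bears O1 and C7, and partner B is `[CH2:3]=[N:5]O`, which bears C3 and N5. The four reacting atoms C7, O1, N5 and C3 make up the ring of four atoms at the transition state.

Geometry comes next, bond by bond. For the carbon-carbon contact the optimised saddle point has C7-C3 measuring 1.71 Å at the transition state, to be set beside C7-C3 measuring 1.54 Å at the product end of the path. The blind forecast of 2.05 Å for C7-C3 at the transition state is 0.34 Å longer than the calculated value. For the oxygen-nitrogen contact the same structure shows O1-N5 measuring 2.01 Å, against O1-N5 measuring 1.42 Å at the product end of the path. On this length, the blind forecast of 1.90 Å for O1-N5 at the transition state is 0.11 Å shorter than the calculated value and counts as a hit. The bond being given up shows C7-O1 measuring 1.77 Å, having started from C7-O1 measuring 1.35 Å at the reactant end of the path. The mode that carries the system over the top has a single imaginary frequency of 660i cm-1, and of the stretching of the three forming and breaking bonds in the imaginary mode, C7-O1 makes up 47%.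

How far has each bond come? A convention to note before that: charges are IAO charges and bond orders are Wiberg bond orders in the IAO basis, at B3LYP-D3(BJ)/def2-SVP. In these terms C7-C3 has covered 72% of the way to its product bond order at the transition state, and O1-N5 has covered 36% of the way to its product bond order. O1-N5 thus lags behind C7-C3, whereas the forecaster had expected it to be similarly far along. For the breaking bond, C7-O1 has covered 54% of the way to its product bond order. Over all of them, the three forming and breaking bonds have made 54% of their change in bond order on average. That brings up the position of the saddle point along the path: the blind forecast that the transition state would be late does not hold: the saddle point is central.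

Where does the cost sit? Convention for everything that comes now: energies are given in electronic energy at ωB97M-V/def2-TZVP//B3LYP-D3(BJ)/def2-SVP in the gas phase, unless something else is named, and a barrier is counted from the separated molecules. Splitting the climb between the molecules, the calculation asks for 55.8 kcal/mol of electronic energy to distort partner A into its transition-state shape at B3LYP-D3(BJ)/def2-SVP in the gas phase. The other molecule needs 18.4 kcal/mol of electronic energy to distort partner B into its transition-state shape at B3LYP-D3(BJ)/def2-SVP in the gas phase. What comes back from their contact is an electronic interaction energy of -2.4 kcal/mol between the two distorted partners at the transition state at B3LYP-D3(BJ)/def2-SVP in the gas phase. At the geometry level this comes out as a barrier of 71.9 kcal/mol in electronic energy above the separated molecules at B3LYP-D3(BJ)/def2-SVP in the gas phase. The refined single point yields a barrier of 80.4 kcal/mol in electronic energy above the separated molecules at ωB97M-V/def2-TZVP//B3LYP-D3(BJ)/def2-SVP in the gas phase. The blind forecast of 55.0 kcal/mol for the barrier in electronic energy above the separated molecules at ωB97M-V/def2-TZVP//B3LYP-D3(BJ)/def2-SVP in the gas phase lies 25.4 kcal/mol under the calculated value.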